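`C/[N:7]=[N+:6](\C)[N-:1]C1CC1.C1[CH:8]=[CH:4]1>>C[N:7]1[N:6](C)[N:1](C2CC2)[C@H:4]2C[C@@H:8]12`

`C/[N:7]=[N+:6](\C)[N-:1]C.C1[CH:8]=[CH:4]1>>C[N:7]1[N:6](C)[N:1](C)[C@H:4]2C[C@@H:8]12`

As drawn, from left to right, either reaction is a 1,3-dipolar cycloaddition of an azimine to an alkene.

What stays the same in both reactions is the alkene, cyclopropene, and the three-nitrogen chain of the dipole. In cyclopropene one methylene group and the doubly bonded carbons C8 and C4 make up a three-membered ring. The azimine is an open chain of N7, N6 and N1, in which N7 is doubly bonded to N6, N6 carries the positive formal charge and N1 the negative one; a methyl group stands on N7 and another on N6. In the cyclopropyl member and the methyl member alike, two bonds form, N7-C8 and N1-C4, joining the two ends of the chain to the two alkene carbons. No bond breaks: N7-N6 drops to a single bond, and C8-C4 drops to a single bond. The one group that is changed is the substituent on N1, a cyclopropyl group in the cyclopropyl member and a methyl group in the methyl member. It sits directly on N1, an atom that gains a bond. Each product is a bicycle: a saturated five-membered ring of N7, N6, N1, C4 and C8 shares C8-C4 with a three-membered ring, and each nitrogen keeps its substituent.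

No lower barrier is named where the two lie within 1.0 kcal/mol; both kinds of energy are asked on one set of geometries, optimised at B3LYP-D3(BJ)/def2-SVP, with the harmonic frequencies from there; the level and the medium stay the same throughout: B3LYP-D3(BJ)/def2-SVP, in the gas phase; either member's barrier starts from the separated molecules; a free energy here means 298.15 K and an ideal gas at 1 atm for every molecule; from two separated molecules a barrier in free energy also counts the free motion that is lost when the two move as one at the saddle point, which the electronic energy leaves out.

In electronic energy the barrier is 5.2 kcal/mol for the cyclopropyl member and 8.3 kcal/mol for the methyl member; the cyclopropyl member's is the lower by 3.1 kcal/mol.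

The cyclopropyl member's barrier stands at 18.9 kcal/mol and the methyl member's at 21.5 kcal/mol in free energy: the two lie 2.6 kcal/mol apart, and the cyclopropyl member has the lower barrier.

With the change of the kind of energy the cyclopropyl member's barrier moves by +13.7 kcal/mol and the methyl member's by +13.2 kcal/mol; with its sign, as the methyl member's barrier less the cyclopropyl member's, the gap reads +3.1 kcal/mol and then +2.6 kcal/mol: a move of 0.5 kcal/mol.

With 189 pairs of 162 reactions of this class counted, the same change of the kind of energy moves a barrier by 15.6 kcal/mol in the median and a pair's gap by 0.5 kcal/mol, sizes without sign; eight of ten gaps move by 1.0 kcal/mol or less; counted over the 117 pairs whose gap is called in electronic energy: the same order in free energy in 98, the other order in none, too close to call in 19; this pair is one of those counted.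

When a further pair of the class is taken up, the estimate of the gap in free energy is the gap in electronic energy, to within 1.0 kcal/mol in eight cases of ten; against a gap's 0.5 kcal/mol, a barrier's own median move is 15.6 kcal/mol: twice as much or more; what is counted is how the change of the kind of energy carries through a pair, not the error of the harmonic treatment.

This pair's own move of the gap, 0.5 kcal/mol, lies within the 1.0 kcal/mol of eight in ten; the cyclopropyl member has the lower barrier in electronic energy and in free energy alike: the order holds.

How often such an estimate holds was counted on some computed cases of the class; for further cases it may hold less often.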